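`CC[CH:5]=[C:9]=O.Fc1cc(F)cc([CH:7]=[O:3])c1`

Two bonds have to be made here, C5-C7 and C9-O3, and two double bonds have to give up their second bond, C5-C9 and C7-O3, as you can read from the labels: `CC[CH:5]=[C:9]=O.Fc1cc(F)cc([CH:7]=[O:3])c1>>CC[C@H:5]1[C:9](=O)[O:3][C@@H:7]1c1cc(F)cc(F)c1`. The step drawn here, read from left to right, is a [2+2] cycloaddition of a ketene with a carbonyl compound to a beta-lactone.

Now take the two molecules in turn. What does the ketene bring to the step? It is a short chain of three atoms joined by two double bonds: C5, then C9, then the oxygen on C9. C5 carries an ethyl group and one hydrogen. C9 has no substituent at all, and its two double bonds are all it has. And the other partner? It is an aldehyde whose reacting atoms are C7 and O3. C7 carries one hydrogen and a benzene ring, and that ring has two fluorine atoms, each meta to the ring carbon attached to C7. O3 is bound to C7 alone.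

Which atom meets which? You follow the labels across the arrow. C5 of the ketene is joined to C7 of the aldehyde, and C9 of the ketene is joined to O3. C5-C9 drops to a single bond, and C7-O3 drops to a single bond. The double bond from C9 to its own oxygen stands on both sides of the arrow.

What is new in the product? It has a four-membered ring of C5, C9, O3 and C7. In that ring, C9 bears the carbonyl oxygen, C5 keeps its ethyl group and hydrogen, and C7 keeps its hydrogen and fluorinated benzene ring. Both C5 and C7 are drawn with a defined configuration.

On geometries from B3LYP-D3(BJ)/def2-SVP throughout: electronic energies in the gas phase, with barriers from the separated molecules. This step's barrier is 16.3 kcal/mol at B3LYP-D3(BJ)/def2-SVP and 23.0 kcal/mol at ωB97M-V/def2-TZVP: it moves by +6.7 kcal/mol. In its class, 357 steps computed alike, the same change comes to +4.8 kcal/mol in the median and to between +3.5 kcal/mol and +6.6 kcal/mol in eight of ten: this step lies over the upper end of that span. For a next step of this class computed alike: add the class's median to the barrier at B3LYP-D3(BJ)/def2-SVP and allow for 1.8 kcal/mol: so near the sum came to the barrier at ωB97M-V/def2-TZVP in eight of ten or more of these steps. Held against this step: the sum, 21.1 kcal/mol, lies 1.9 kcal/mol from the barrier at ωB97M-V/def2-TZVP, 23.0 kcal/mol: outside the allowance.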